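Bonds that have to be made and broken, read straight off the labels: `CO/[C:1]([CH:9]=[CH2:5])=[CH:6]\CCC/[CH:8]=[CH:7]/C(F)(F)F>>CO[C:1]1=[CH:9][CH2:5][C@H:7](C(F)(F)F)[C@H:8]2CCC[C@H:6]12`. As drawn, from left to right, this step is an intramolecular Diels-Alder reaction.

The two bonds to make are C5-C7 and C6-C8. No bond breaks as drawn; the other changes are changes of order. C5-C9 drops to a single bond, C1-C6 drops to a single bond, C7-C8 drops to a single bond, and C9-C1 rises to a double bond.

The reactant is one open chain, so the diene and the alkene stand in the same molecule. The diene runs C5, C9, C1, C6: C5 is a methylene end, C9 bears one hydrogen, C1 bears the methoxy group, and C6 bears one hydrogen and the tether. That tether is three methylene units long and links C6 to C8. The alkene is C7-C8: C8 bears one hydrogen and the tether, and C7 bears one hydrogen and the trifluoromethyl group. The methylene end C5 thus bonds to the carbon with the trifluoromethyl group, and the tether closes on itself through C6-C8.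

The product has two new rings sharing the C6-C8 bond: a six-membered ring of C1, C9, C5, C7, C8 and C6, and a five-membered ring of C6, C8 and the three tether methylenes. C9-C1 is the one double bond, with the methoxy group on C1. C5 is now a ring methylene, and C6, C7 and C8 are stereocentres, each with one hydrogen.

On geometries from B3LYP-D3(BJ)/def2-SVP throughout: electronic energies in the gas phase, with barriers from the reactant at its lowest located minimum. 18.8 kcal/mol at B3LYP-D3(BJ)/def2-SVP, 22.8 kcal/mol at B3LYP-D3(BJ)/def2-TZVP: this step's barrier moves by +4.0 kcal/mol between the two. For that change the class's median is +2.9 kcal/mol over 329 steps computed alike; eight of ten lie between +1.6 kcal/mol and +4.2 kcal/mol; this step lies inside that span. A next step of this class computed alike: its barrier at B3LYP-D3(BJ)/def2-SVP plus the class's median, give or take 1.3 kcal/mol, is what to expect at B3LYP-D3(BJ)/def2-TZVP: it held in eight of ten or more of these steps. On this step itself 18.8 kcal/mol with the median added gives 21.7 kcal/mol, 1.1 kcal/mol from the 22.8 kcal/mol at B3LYP-D3(BJ)/def2-TZVP: within that allowance.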